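Here is the step as drawn: `C(c1ccc(O)cc1)[C@@H]1C(=O)c2[c:8]([O:4][CH2:2][CH:6]=[CH2:5])[cH:1][c:7]3c(c4cc(O)c(cc4o3)O)c2O1>>[CH:6]([CH2:5][C@H:1]1[C:8](C2=C(O[C@H](Cc3ccc(cc3)O)C2=O)c2c3cc(O)c(O)cc3o[c:7]21)=[O:4])=[CH2:2]`. On the left, an allyl group sits on O4 through its methylene carbon C2, with C6 and the terminal carbon C5 beyond it. O4 is bonded to the ring carbon C8. Next to C8 stands C1, which bears a hydrogen, and C1 is bonded to the furan carbon C7. Two bonds change outright: C5-C1 forms and C2-O4 breaks. In the product, O4 is a ketone oxygen on C8, C1 carries its hydrogen and the allyl group through C5, and the carbon-carbon double bond lies between C6 and C2.

As drawn, the step is a Claisen rearrangement of an allyl aryl ether.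

The forecaster reasoned that the central ring would give up its benzene character in the product, and that this cost should be the main part of the barrier. The forecaster argued that the ring ketone would make the aryloxy fragment a better partner for cleavage. It reasoned that the new carbonyl at C8 should offer some stabilisation. The forecaster thought that bond localisation in the fused rings would spare some of the benzene character, and that these effects should lower the barrier only a little from that of simple allyl aryl ethers. The forecaster expected a saddle point with the carbon-oxygen bond well stretched and the forming carbon-carbon bond long.

What does the saddle point look like? The calculation has 2.22 Å for C5-C1 and 2.04 Å for C2-O4 in the transition structure. On the forming bond, the guess of 2.30 Å for C5-C1 was 0.08 Å too long. The guess of 2.10 Å for C2-O4 came out 0.06 Å too long. For scale, the reactant has C2-O4 measuring 1.44 Å at the reactant end, and the product has C5-C1 at 1.56 Å at the product end of the path.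

Next come the bond orders. GFN2-xTB yielded the bond orders, of Wiberg's kind. The two outright changes show C5-C1 with a bond order of 0.32 in the transition state and C2-O4 with a bond order of 0.33. Within the allyl unit the saddle point has C6-C2 with a bond order of 1.45 and C5-C6 with a bond order of 1.49. On the ring side it has O4-C8 with a bond order of 1.45, C8-C1 with a bond order of 1.21 and C1-C7 with a bond order of 1.24.

How high is the barrier, then? Counting starts at the reactant-side minimum, in gas-phase electronic energy, unless noted. The structures and energies stem from OrbMol v2, which is a neural network potential. The step costs a 33.4 kcal/mol barrier. The blind guess of 35.0 kcal/mol for the barrier was 1.6 kcal/mol too high. For the balance between reactant and product, the calculation shows a reaction energy of 0.0 kcal/mol, from start to end of the path. The barrier comes from a single initial conformer. The potential was trained to match ωB97M-V/def2-TZVPD. One shift fitted to DFT on like steps lowered the energy of the saddle point by three tenths of a kcal/mol.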